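The groups first, read off `CC(=O)[CH:4]=[N+:1]=[N-:5].COC[C:8]#[N:2]>>COC[C:8]1=[N:2][N:5]=[N:1][C@@H:4]1C(C)=O`: C4 carries an acetyl group and one hydrogen, and C8 carries a methoxymethyl group. As drawn, from left to right, this step is a 1,3-dipolar cycloaddition of a diazo compound to a nitrile.

On the left stand two molecules. `CC(=O)[CH:4]=[N+:1]=[N-:5]` is the diazo compound: a chain of C4, N1 and N5, with the formal plus charge on N1 and the formal minus charge on N5, and the carbonyl carbon of the acetyl group bonded straight to C4. `COC[C:8]#[N:2]` is the nitrile: C8 is triple-bonded to N2, and a methylene carbon links C8 to the ether oxygen, which bears a methyl group. On the right stands one molecule, `COC[C:8]1=[N:2][N:5]=[N:1][C@@H:4]1C(C)=O`, with no formal charges and a five-membered ring of two carbons and three nitrogens. Two bonds are new: C4-C8 forms between the substituted carbon of the diazo compound and the nitrile carbon, and N5-N2 forms between the end nitrogen of the diazo compound and the nitrile nitrogen. No bond between two atoms is gone. C4-N1 drops to a single bond, and C8-N2 drops to a double bond. C4 ends up with four different neighbours, the acetyl carbon, C8, N1 and its hydrogen, and is drawn as a stereocentre of one configuration.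

One set of geometries, optimised at B3LYP-D3(BJ)/def2-SVP, serves both levels; electronic energies in the gas phase are used throughout; reaction energies are differences between the separate, relaxed molecules of the two sides. From B3LYP-D3(BJ)/def2-SVP to ωB97M-V/def2-TZVP this step's reaction energy goes from -6.2 kcal/mol to -9.4 kcal/mol: a shift of -3.2 kcal/mol. In this class, with 63 steps counted, the median shift is -2.8 kcal/mol, with eight of ten between -4.2 kcal/mol and -0.4 kcal/mol; this step is among those counted and lies inside that span. On a further step of the class, take 2.8 kcal/mol off its reaction energy at B3LYP-D3(BJ)/def2-SVP to estimate the one at ωB97M-V/def2-TZVP; the margin is 2.4 kcal/mol, that span's farthest reach from its median; the margin is on the shift between the two levels alone, not on how accurate either level is. Worked on this step, -6.2 kcal/mol less 2.8 kcal/mol makes -9.0 kcal/mol, against -9.4 kcal/mol at ωB97M-V/def2-TZVP; the difference, 0.4 kcal/mol, is inside the margin.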